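The first reaction, as drawn, is `O=[C:7]1[O:9][CH2:11][CH:3]1O>>O[CH:3]=[CH2:11].O=[C:7]=[O:9]`, and the second reaction is `O=C[C@@H:14]([C:4]#[CH:13])[CH2:12][OH:2]>>O=C[CH:14]=[C:4]=[CH2:13].[O:2]=[CH2:12]`. How do the barriers of the lactone that comes apart into carbon dioxide and vinyl alcohol and of the hydroxy aldehyde that sheds formaldehyde and ends as an allene stand to each other, in electronic energy and in free energy?

I start with the first reaction by walking round the ring. The reactant, `O=[C:7]1[O:9][CH2:11][CH:3]1O`, is a lactone with a ring of four atoms. Going round, C7 is the carbonyl carbon, O9 is the ring oxygen, C11 is a methylene carbon, and C3 carries a hydroxyl group and closes the ring onto C7. The hydrogens sit on C3, on C11 and on that hydroxyl group. Two ring bonds break, C3-C7 and C11-O9, and they share no atom. The two ring bonds left over, C3-C11 and C7-O9, both stay, and each rises to a double bond. At the end C7 stands with its two oxygens as carbon dioxide, `O=[C:7]=[O:9]`. C3 and C11 stand as the two carbons of vinyl alcohol, `[CH2:11]=[CH:3]O`, with the hydroxyl group still on C3. Each hydrogen ends on the atom that held it at the start, and nothing new joins two atoms that were apart. At the saddle point the reacting atoms are those same four, C3, C7, O9 and C11, in a ring of four atoms. What appears at the end that was absent at the start is an enol and carbon dioxide, with the lactone ring gone.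

The second reaction starts from `O=C[C@@H:14]([C:4]#[CH:13])[CH2:12][OH:2]`, an open-chain molecule with no ring at all. C14 is the hub: it bears a hydrogen, an aldehyde group, the alkyne through C4, and a hydroxymethyl arm through C12. The alkyne runs from C4 to the terminal carbon C13, which carries its own hydrogen. O2 is the hydroxyl oxygen on C12, and H2 is its hydrogen. The other hydrogens sit on C12, on C14, on C13 and on the aldehyde carbon. The drawing marks C14 as a stereocentre. Here a hydrogen changes partners: O2-H2 breaks and C13-H2 forms, with H2 going from the oxygen to the alkyne terminus. C12-C14 breaks as well, and that cuts the hydroxymethyl arm away from the hub. O2-C12 rises to a double bond, and that pair of atoms leaves as formaldehyde, `[CH2:12]=[O:2]`. C14-C4 rises to a double bond, and C4-C13 goes from triple to double. The product `[CH2:13]=[C:4]=[CH:14]C=O` is an allene running C14, C4, C13, with the aldehyde group still on C14 and the former H2 now on C13. The stereocentre at C14 is gone. At the saddle point the reacting atoms form a ring of six atoms: C13, H2, O2, C12, C14 and C4.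

Now the two drawings next to each other. Both reactions cut a carbon-carbon bond, and both end with a new carbon-oxygen double bond in a molecule that leaves the rest behind. The first reaction opens a ring, and the second reaction starts from an open chain. The first reaction breaks a carbon-oxygen bond, where the second reaction breaks a bond between oxygen and hydrogen. The hydroxyl group of the first reaction stays a spectator, and the hydroxyl group of the second reaction gives up its hydrogen and ends as a carbonyl. The aldehyde and the alkyne belong to the second reaction, the lactone to the first.

Laid out on one page, in the second reaction a hydrogen is among the atoms whose bonds form or break, in the first reaction none is; both start from one molecule and end as more than one; the two are paired because their electronic barriers lie within 5.0 kcal/mol, their heavy atoms within three, they share no molecule and are not of one class.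

All barriers here stand at ωB97M-V/def2-TZVP on geometries from B3LYP-D3(BJ)/def2-SVP in the gas phase; each barrier is counted from the minimum at the reactant end of the path. Temperature 298.15 K; zero-point and thermal terms from a frequency calculation at B3LYP-D3(BJ)/def2-SVP.

For the first reaction, in kcal/mol: 42.5 in electronic energy, 39.9 with zero-point energy, 40.0 as an enthalpy, 39.8 as a free energy (harmonic, 1 atm), 39.9 as a free energy (low modes after Grimme, 1 M).

For the second reaction, in kcal/mol: 41.8 in electronic energy, 36.9 with zero-point energy, 36.7 as an enthalpy, 37.5 as a free energy (harmonic, 1 atm), 37.3 as a free energy (low modes after Grimme, 1 M).

A move of the standard state from 1 atm to 1 M changes neither free-energy barrier: one species goes in and one saddle point comes out in each reaction. The low modes' treatment after Grimme moves the first reaction's barrier by about +0.1 and the second's by about -0.3 kcal/mol in the last step, apart from the standard state.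

In electronic energy the two barriers lie within 1.0 kcal/mol of each other; in free energy (low modes after Grimme, 1 M) the first reaction's is the higher by 2.6 kcal/mol. Zero-point energy changes the first reaction's barrier less the second's by +2.3, the step to enthalpy by +0.3, the step to free energy by -1.0 and the last step by +0.3 kcal/mol: +1.9 kcal/mol in all, from +0.7 kcal/mol in electronic energy to +2.6 kcal/mol in free energy (low modes after Grimme, 1 M); a plus raises the first reaction's barrier against the second's. Of the four steps zero-point energy moves the gap most; in 81 of every 100 pairs of this kind (a hydrogen at the changing bonds in one reaction alone; both from one molecule to more than one) chosen as this one is, computed alike, in which one step leads at all, the same step leads; what zero-point energy gives, the step to free energy takes back in part. With zero-point energy the second reaction's barrier changes by -4.9 and the first reaction's by -2.6 kcal/mol: the lower step is the second reaction's.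

O2-H2 sits at the tip of the hydroxymethyl arm in the second reaction as drawn, on the oxygen bound to C12.

As drawn, the first reaction starts with four bonds to hydrogen, the second with six. Above 2,500 cm-1 the first reaction has four modes in the reactant and four at the saddle point, the second six and five; in both the first count equals the number of bonds to hydrogen atoms; the second reaction has one such mode fewer at its saddle point and one bond to hydrogen that breaks, O2-H2; the first reaction has none fewer and none that breaks. Of the two zero-point steps the modes above 2,500 cm-1 give +0.3 in the first reaction and -5.5 kcal/mol in the second, the lower in the second reaction; all other modes together give -2.9 in the first and +0.6 kcal/mol in the second. The zero-point step is the lower where a hydrogen is among the atoms whose bonds form or break, as in 82 of 100 pairs of this kind; here every pair of the kind is counted, whichever step leads, and only the two zero-point steps are compared. The modes above 2,500 cm-1 are the stretches of the bonds to hydrogen; in the second reaction the hydrogen whose bond breaks has no such stretch at the saddle point, and that stretch's zero-point energy comes off the barrier; the modes above 2,500 cm-1 put 5.8 kcal/mol between the two zero-point steps, and all other modes together close 3.5 kcal/mol of that gap again.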